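The bonds to be made and broken carry the atom labels of this step: `C[C:1]1=[N+:2]([O-:7])CCC1.C[C:8]([N+](=O)[O-])=[CH2:3]>>C[C@:1]12CCC[N:2]1[O:7][C@@:8](C)([N+](=O)[O-])[CH2:3]2`. The step drawn here, read from left to right, is a 1,3-dipolar cycloaddition of a nitrone to an alkene. Two bonds form: C1-C3 joins a carbon of the nitrone to a carbon of the alkene, and O7-C8 joins the nitrone oxygen to the remaining alkene carbon. One reactant, `C[C:1]1=[N+:2]([O-:7])CCC1`, is a cyclic nitrone. Its five-membered ring holds C1 and N2, linked by a double bond; N2 bears a formal positive charge, and O7, the oxygen on N2, a formal negative charge. C1 carries a methyl group. The other reactant, `[CH2:3]=[C:8](C)[N+](=O)[O-]`, is a propene with a nitro group. Its double bond lies between C3, a methylene end with two hydrogens, and C8, which carries a methyl group and the nitro group. C1-N2 drops to a single bond, and C3-C8 drops to a single bond. The product is one neutral molecule, `C[C@:1]12CCC[N:2]1[O:7][C@@:8](C)([N+](=O)[O-])[CH2:3]2`, and formal charges are gone from N2 and O7. C1, N2, O7, C8 and C3 make up a new five-membered ring, and this ring shares C1-N2 with the ring of the nitrone, which gives a fused bicycle. C1 and C8 each carry no hydrogen in the product. Both are stereocentres, and the drawing gives one relative configuration. The class is one in which two molecules become one; a reaction energy here is the product side's energy less the reactant side's, taken between the separate, relaxed molecules of the two sides; everything here is at B3LYP-D3(BJ)/def2-SVP in the gas phase, the geometries and harmonic frequencies too; each species counts as an ideal gas at 1 atm, 298.15 K. A correction of +18.6 kcal/mol leads from this step's reaction energy of -29.8 kcal/mol in electronic energy to -11.2 kcal/mol in free energy. The entropy term alone comes to +16.0 kcal/mol: the product is one molecule where two moved and turned freely, and that motion is now vibration; zero-point energy and thermal enthalpy make up the other +2.6 kcal/mol of the correction. Leaving the class aside and counting all 22,021 computed steps in which two molecules become one, none larger than 28 non-hydrogen atoms, the median correction is +18.1 kcal/mol, four in five from +16.1 kcal/mol to +19.7 kcal/mol; for a similar step of a class not counted here: add 18.1 kcal/mol to its electronic reaction energy; margin 2.0 kcal/mol. The margin is too narrow for some kinds of joining, though, whose correction is only about 15 kcal/mol. Counting this class alone, 493 steps give a median correction of +17.5 kcal/mol, four in five between +16.6 kcal/mol and +18.5 kcal/mol; the step told here stands over that range. For a further step of the class: add 17.5 kcal/mol to its electronic reaction energy to obtain the one in free energy; margin 1.0 kcal/mol, that range's farthest reach from its median; both margins are on the correction between the two kinds of energy, neither on the level's own error. For this step the coarser estimate is -11.7 kcal/mol, the computed value -11.2 kcal/mol: 0.5 kcal/mol away, inside the coarser rule's margin of 2.0 kcal/mol. The class's rule on this step: -29.8 kcal/mol plus 17.5 kcal/mol gives -12.3 kcal/mol, 1.1 kcal/mol from the computed -11.2 kcal/mol, outside the class's margin of 1.0 kcal/mol; here the coarser rule comes nearer.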